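Name the bonds to be made and broken by the atom labels of this step: `COC/[CH:1]=[O+:5]/[BH-:9](C)C>>COC[CH2:1][O:5][B:9](C)C`. The step drawn here, read from left to right, is a hydride shift from boron to carbon in the Lewis adduct of a borane and a carbonyl compound. Which bond is new on the product side? H9-C1. Which is gone? B9-H9. What is the molecule on the left? It is the adduct of methoxyacetaldehyde and dimethylborane. C1 carries one hydrogen and a methoxymethyl group and is double-bonded to O5, which bears a positive formal charge. B9 bears a negative formal charge and carries two methyl groups, H9 and O5. And on the right? You have one neutral molecule, the dimethylborinic ester of methoxyethanol. C1-O5 drops to a single bond, and C1 carries two hydrogens, the former H9 among them, and the methoxymethyl group. O5 links C1 to B9, and B9 has three partners: O5 and the two methyl groups. The geometries come from B3LYP-D3(BJ)/def2-SVP and stay the same at both levels; the energies are electronic, in the gas phase; by reaction energy is meant the difference between the reactant and the product, each at its lowest located minimum. The reaction energy of this step is -49.9 kcal/mol at B3LYP-D3(BJ)/def2-SVP, -47.8 kcal/mol at B3LYP-D3(BJ)/def2-TZVP; the shift is +2.1 kcal/mol. Among the 253 steps counted for this class, the same change of level shifts the reaction energy by +1.1 kcal/mol in the median, by +0.3 kcal/mol to +1.5 kcal/mol in eight of ten; this step is among those counted and lies over that span. On a further step of the class, the class's rule gives that step's reaction energy at B3LYP-D3(BJ)/def2-TZVP as the one at B3LYP-D3(BJ)/def2-SVP plus 1.1 kcal/mol; 0.8 kcal/mol is the margin (how far that span reaches from its median); such a margin covers the move from one level to the other and says nothing of the error left at the second. On this step: -49.9 kcal/mol plus 1.1 kcal/mol gives -48.8 kcal/mol; the value computed at B3LYP-D3(BJ)/def2-TZVP is -47.8 kcal/mol; the two values lie 1.0 kcal/mol apart, outside the margin.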